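Look at the two ends of the open chain in this reaction: `O=[C:6]=[CH:8]/[CH:4]=[CH:1]\[CH:2]=[CH:7]\Oc1ccccc1>>O=[C:6]1[CH:8]=[CH:4][CH:1]=[CH:2][C@H:7]1Oc1ccccc1`. At one end, C6 is the central carbon of a ketene, double-bonded to its oxygen and to C8; at the other end, C7 carries a phenoxy group and one hydrogen. As drawn, from left to right, this step is a six-electron ring closure of a dienylketene to a cyclohexa-2,4-dienone.

What is the molecule on the left? It is a single open chain of six carbons, running C6, C8, C4, C1, C2, C7, with the phenoxy group hanging from its far end. What is the molecule on the right? It is a six-membered carbon ring with a ketone oxygen on C6. Which bond is new? C6-C7 forms, and this one bond joins the two ends of the chain. Which bonds are gone? No pair of bonded atoms comes apart as drawn; what you lose are three double bonds. C6-C8 drops to a single bond, C4-C1 drops to a single bond, and C2-C7 drops to a single bond. In their place, C8-C4 rises to a double bond and C1-C2 rises to a double bond. And what sits at C7 on the right? The phenoxy group and the hydrogen stand on a ring carbon bonded directly to the ketone carbon C6, and that carbon is drawn as a stereocentre with one defined configuration.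

Both reaction energies are taken between the reactant and the product, each at its lowest located minimum, the reactant side's energy being taken off the product side's; everything here is at B3LYP-D3(BJ)/def2-SVP in the gas phase, the geometries and harmonic frequencies too; throughout this class one molecule becomes another. In electronic energy the reaction energy is -16.8 kcal/mol, with zero-point energy -14.9 kcal/mol: this step's correction comes to +1.9 kcal/mol. The correction is a change in zero-point energy, the energy that every vibration keeps even at absolute zero: as many molecules leave as entered, and what changes is how stiff the vibrations are. Over 14,077 computed steps of every class in which one molecule becomes another (up to 26 non-hydrogen atoms), the median of the corrections is 0.0 kcal/mol and four in five fall between -0.9 kcal/mol and +1.8 kcal/mol; for any such step of a class not counted here the electronic reaction energy stands as the estimate; margin 1.8 kcal/mol. Narrowed to this class (127 counted steps) the median correction is +1.8 kcal/mol and four in five fall between +1.6 kcal/mol and +2.3 kcal/mol; this step's own correction lies inside that range. The class's rule gives a further step's reaction energy with zero-point energy as its electronic reaction energy plus 1.8 kcal/mol, give or take 0.5 kcal/mol (how far that range reaches from its median); the margins told here describe the correction's spread, not the reaction energy's accuracy. Here the rule by the count of molecules leaves -16.8 kcal/mol as it stands, and the calculation gives -14.9 kcal/mol: a gap of 1.9 kcal/mol, outside that rule's margin of 1.8 kcal/mol. The class's rule yields -16.8 kcal/mol plus 1.8 kcal/mol, that is -15.0 kcal/mol, and leaves 0.1 kcal/mol to the computed -14.9 kcal/mol: inside the class's margin of 0.5 kcal/mol; on this step the class's rule is the closer of the two.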